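On both sides of the step you find the same drawing: `[N:3]1([CH2:4]CC[CH2:2]1)[C:5]([C@@:1]1(Oc2c(CC1)c(c(O)c(c2C)C)C)C)=[O:6]`. Look first at what the molecule carries. A benzene ring with methyl groups and a hydroxyl group is fused to a six-membered ring holding an ether oxygen. In that ring, C1 bears a methyl group and the acyl carbon C5. C5 carries O6 and N3, and N3 sits in a five-membered ring, flanked by the methylene carbons C2 and C4. What moves? No bond forms or breaks: this is a rotation about the carbon-nitrogen bond of a tertiary amide. The moving part is C5-N3, with the five-membered ring turning against the carbonyl group. Behind both geometries and energies stands a neural network potential named OrbMol v2.

The forecaster saw the structures, the kind of step and a remark on the starting form, and no number. It reasoned that C2 and C4 were equivalent methylene groups, so the rotation only swapped them, and it looked for the end to sit level with the start, apart from a little ring puckering. It traced the barrier to the lost donation of the nitrogen lone pair into the carbonyl, which a good donor like this ring nitrogen made costly, while the isolated molecule gave the polar form no extra help. It then judged that the substituted carbon C1 pressed against the methylene opposite O6, strained the starting form and pulled the barrier below that of a simple acetyl amide, with the ether oxygen on C1 giving a little back. At the transition state it pictured the nitrogen going pyramidal and C5-N3 stretching toward a single bond.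

Turn now to the calculation and follow the points in order. Counting starts at the first minimum, in gas-phase electronic energy. The step climbs over a 16.2 kcal/mol barrier. One initial conformer stands behind the barrier. On the barrier the forecaster gave 14.0 kcal/mol, which is 2.2 kcal/mol too low. The step ends 1.1 kcal/mol above its start, and you pay 15.1 kcal/mol for the reverse step. The forecast of 0.2 kcal/mol for end minus start ended up 0.9 kcal/mol too low. OrbMol v2 was fitted to ωB97M-V/def2-TZVPD.

What happens at the axis? C5-N3 measures 1.43 Å at the top, against 1.35 Å at the outset and 1.35 Å at the finish. The guess of 1.45 Å for the axis at the transition state turned out 0.02 Å too long. Where does the nitrogen go? The sum of the three bond angles at N3 goes from 360° at the outset to about 330° at the top and to 360° at the finish. And the carbonyl group? C5-O6 runs from 1.23 Å through 1.20 Å at the top to 1.23 Å, while C5-C1 is 1.54 Å at the outset, 1.54 Å at the top and 1.55 Å at the finish.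

Which methylene faces the oxygen? The side of O6 is held by C2 at the outset and by C4 at the finish. At the top the torsion angle O6-C5-N3-C2 comes to -58°; it is about 0° at the outset and about 180° at the finish. The torsion O6-C5-N3-C4 passes from about 170° through 60° at the top to about 5°. At the top C2 and C4 straddle the carbonyl plane and lean toward O6. Does the nitrogen offer another saddle point? Only one of the two ways over the top was followed.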